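The forecaster could see the drawn structures, the list of bonds that change and the level of the calculation. It could see no length, no energy and no charge from that calculation.

The step on the page is this: `C[C@@H:4]1[N:6]=[N:9][CH2:8][CH:7]=[C:1]1Oc1ccccc1>>C/[CH:4]=[C:1](/Oc1ccccc1)[CH:7]=[CH2:8].[N:6]#[N:9]`. As drawn, from left to right, this step is a retro-Diels-Alder loss of dinitrogen from a 3,6-dihydropyridazine to a diene.

The starting material is a six-membered ring with two neighbouring nitrogens joined by a double bond. N6 sits on C4 and N9 sits on C8. C4 carries a methyl group, C1 carries a phenoxy group through its oxygen, and C8 is a methylene. C1 and C7 share the ring's carbon-carbon double bond.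

Two bonds break, C4-N6 and C8-N9, and the two nitrogens leave as dinitrogen. On the carbon chain that remains, C4-C1 rises to a double bond, C7-C8 rises to a double bond and C1-C7 drops to a single bond. Between the nitrogens, N9-N6 ends as the triple bond of dinitrogen. The product is a diene with the phenoxy group on C1, the methyl group on C4 and a methylene end at C8.

The forecaster reasoned that dinitrogen was an exceptionally stable fragment to lose. It expected the reaction to release a great deal of energy. From that the forecaster concluded that the transition state should be early and that both breaking bonds would stretch only moderately. The forecaster reasoned that the methyl group and the neighbouring oxygen-bearing carbon would stabilise radical or partial positive character at C4. It expected C4-N6 to stretch further than C8-N9, and it thought that C8-N9 would trail at its primary carbon. The forecaster guessed a figure for each of these two lengths. It also guessed a figure for the barrier, with the substituted, conjugated framework in mind.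

Now the calculation. Start with the bond on the carbon that bears the methyl group. The optimised structures take it from C4-N6 at 1.51 Å at the reactant end of the path to C4-N6 at 1.88 Å at the transition state. The forecast of 2.10 Å for C4-N6 came out 0.22 Å too long.

The other breaking bond runs from C8-N9 at 1.50 Å at the reactant end of the path to C8-N9 at 1.84 Å at the transition state. The forecast of 1.95 Å for C8-N9 came out 0.11 Å too long, which counts as a hit. Set side by side, C4-N6 at the transition state, 1.88 Å, is longer than C8-N9, 1.84 Å.

How far have the two breaking bonds come by the saddle point? Charges are IAO charges and bond orders are Wiberg bond orders in the IAO basis, at B3LYP-D3(BJ)/def2-SVP. The bond order of C4-N6 at the transition state, 0.55, and that of C8-N9, 0.58, are about the same. C4-N6 stands at 41% of its change in bond order at the transition state, and C8-N9 stands at 40% of its change in bond order. The two breaking bonds have made 41% of their change in bond order on average. The blind forecast that the transition state would be early does not hold: the transition state is central.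

The rest of the ring changes in the same step. The carbon chain at the saddle point shows a bond order of 1.22 for C4-C1 at the transition state, a bond order of 1.29 for C7-C8 and a bond order of 1.51 for C1-C7. The departing nitrogen pair shows a bond order of 2.37 for N9-N6.

What does the motion across the saddle point look like? The structure has a single imaginary frequency of 526i cm-1. C4-N6 makes up 46% of the stretching of the two breaking bonds in the imaginary mode, and C8-N9 makes up 54% of the stretching of the two breaking bonds in the imaginary mode. Along the path C4-N6 and C8-N9 change together, and the path runs in one stage.

Now the energy. Unless something else is named, an energy here is an enthalpy at ωB97M-V/def2-TZVP on geometries from B3LYP-D3(BJ)/def2-SVP in the gas phase, and a barrier is counted from the reactant at its lowest located minimum. Between the ring and the two products, the calculation has a reaction energy of -38.5 kcal/mol in enthalpy between the separate, relaxed molecules of the two sides at ωB97M-V/def2-TZVP//B3LYP-D3(BJ)/def2-SVP in the gas phase. For the climb to the saddle point, the barrier in enthalpy above the reactant at its lowest located minimum in the gas phase, always with the saddle point and the minima on both sides as optimised at B3LYP-D3(BJ)/def2-SVP, comes to 10.4 kcal/mol at B3LYP-D3(BJ)/def2-SVP, 13.2 kcal/mol at M06-2X/def2-TZVP, 16.8 kcal/mol at ωB97X-D/def2-SVP, 14.9 kcal/mol at ωB97X-D/def2-TZVP and 14.3 kcal/mol at ωB97M-V/def2-TZVP. The blind forecast of 30.0 kcal/mol for the barrier in enthalpy above the reactant at its lowest located minimum at ωB97M-V/def2-TZVP//B3LYP-D3(BJ)/def2-SVP in the gas phase came out 15.7 kcal/mol too high.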